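`[CH2:1]=[CH:3][CH:7]=[CH2:8].O=[N+]([O-])[C:4]#[C:6]C(F)(F)F`

What has to be made and broken between C1, C4, C6 and C8? Read it from the reaction as drawn: `[CH2:1]=[CH:3][CH:7]=[CH2:8].O=[N+]([O-])[C:4]#[C:6]C(F)(F)F>>O=[N+]([O-])[C:4]1=[C:6](C(F)(F)F)[CH2:8][CH:7]=[CH:3][CH2:1]1`. As drawn, from left to right, this step is a Diels-Alder reaction with an alkyne as the dienophile.

On the left you have two molecules. The diene is butadiene, an open chain of four carbons in the order C1, C3, C7, C8, with its two double bonds at C1-C3 and C7-C8. Its partner is the alkyne, whose triple bond is C4-C6. And on the right? You have one molecule, a six-membered ring that runs through C1, C3, C7, C8, C6 and C4.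

Which bonds are new? C1-C4 forms and C8-C6 forms, and these two close the ring. What is gone? No link between two atoms is severed outright. C1-C3 drops to a single bond, C7-C8 drops to a single bond, and C3-C7 rises to a double bond. C4-C6, triple on the left, stands double on the right.

What sits at the reacting atoms? C1 and C8 are methylene ends, each with two hydrogens. C3 and C7 carry one hydrogen each. C4 bears a nitro group, and C6 bears a trifluoromethyl group.

One set of geometries, optimised at B3LYP-D3(BJ)/def2-SVP, serves both levels; by reaction energy is meant the difference between the separate, relaxed molecules of the two sides; the energies are electronic, in the gas phase. For this step the calculation gives a reaction energy of -78.7 kcal/mol at B3LYP/def2-SVP and of -87.1 kcal/mol at B3LYP-D3(BJ)/def2-SVP, a shift of -8.4 kcal/mol. Within the class, over 393 counted steps, the shift has a median of -9.3 kcal/mol, eight of ten from -11.8 kcal/mol to -7.0 kcal/mol; not among those counted, this step lies inside that span. As to a further step of the class, the estimate of the reaction energy at B3LYP-D3(BJ)/def2-SVP is the value at B3LYP/def2-SVP less 9.3 kcal/mol; 2.5 kcal/mol is the margin, that span's farthest reach from its median; the margin tells how well the one level can stand in for the other in this class, not how accurate either is. This step by the rule: -78.7 kcal/mol less 9.3 kcal/mol comes to -88.0 kcal/mol, against -87.1 kcal/mol at B3LYP-D3(BJ)/def2-SVP, 0.9 kcal/mol away, inside the margin; if the 9.3 kcal/mol is left out, the gap comes to 8.4 kcal/mol.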